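Look at what sits on the reacting atoms in the step as drawn: `[N-:3]=[N+:4]=[O:9].COC(=O)CC[C:5]#[CH:2]>>COC(=O)CC[c:5]1[o:9][n:4][n:3][cH:2]1`. The step drawn here, read from left to right, is a 1,3-dipolar cycloaddition of nitrous oxide to an alkyne.

Start with the alkyne, `COC(=O)CC[C:5]#[CH:2]`. What do you find on its two carbons? C2 is the terminal carbon and carries one hydrogen. C5 carries the chain: two methylene groups, then the methyl ester group. Now take the other molecule, `[N-:3]=[N+:4]=[O:9]`. It is a chain of three atoms, with N3 at one end, O9 at the other and N4 in the middle. N3 is drawn with a negative formal charge, N4 with a positive one, and O9 with none.

Which ends meet? On the product side you have a single molecule, `COC(=O)CC[c:5]1[o:9][n:4][n:3][cH:2]1`, and its two new bonds are O9-C5 and N3-C2. You can see that the oxygen end of the chain bonds to the carbon bearing the ester chain, while the nitrogen end bonds to the carbon bearing the hydrogen. These two bonds close a ring of five atoms.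

And what is gone? No bond breaks as drawn. C5-C2, a triple bond in the alkyne, is a ring bond in the product. O9-N4 and N4-N3, each drawn double on the left, are ring bonds as well. The formal charges on N3 and N4 are absent from the product.

A reaction energy here is the product side's energy less the reactant side's, taken between the separate, relaxed molecules of the two sides; geometries, harmonic frequencies and energies are all computed at B3LYP-D3(BJ)/def2-SVP in the gas phase; the class is one in which two molecules become one; the free energies refer to 298.15 K and to ideal gases at 1 atm each; by the entropy term is meant minus the temperature times the step's change of entropy: plus where entropy falls, minus where it rises. The correction of this step is +15.1 kcal/mol: its reaction energy is -47.1 kcal/mol in electronic energy and -32.0 kcal/mol in free energy. The entropy term alone comes to +12.6 kcal/mol: the product is one molecule where two moved and turned freely, and that motion is now vibration; zero-point energy and thermal enthalpy make up the other +2.5 kcal/mol of the correction. For the 30,148 computed steps of whatever class in which two molecules become one, the largest with 28 non-hydrogen atoms, the corrections have their median at +18.1 kcal/mol; +16.0 kcal/mol to +19.8 kcal/mol holds four in five; for a similar step of a class not counted here the rule by the count of molecules says: add 18.1 kcal/mol to its electronic reaction energy; margin 2.1 kcal/mol. That count is mostly of cycloadditions, though, and a whole class of any kind can lie outside its margin, often at about 15 kcal/mol. In this one class 119 steps are counted: median correction +15.0 kcal/mol, four fifths of them between +14.5 kcal/mol and +16.3 kcal/mol; this step's own correction lies inside that range. To estimate the reaction energy in free energy of a further step of this class, add 15.0 kcal/mol to its electronic reaction energy and allow a margin of 1.3 kcal/mol (that range's widest reach from the median: at least four in five of the counted corrections are inside that margin); it is the correction's spread that the margin measures: how accurate the reaction energy is at this level is another matter. On this step the rule by the count of molecules gives -29.0 kcal/mol against -32.0 kcal/mol computed: 3.0 kcal/mol apart, outside the count's margin of 2.1 kcal/mol. With the class known, -47.1 kcal/mol plus 15.0 kcal/mol comes to -32.1 kcal/mol, which leaves 0.1 kcal/mol to the computed -32.0 kcal/mol, inside the class's margin of 1.3 kcal/mol; of the two the class's rule lands nearer.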